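Start with the groups on the reacting atoms, and read them off the drawing: `Clc1ccc([C:1]#[N+:9][S-:7])cc1.CC[C:4]#[CH:5]>>CC[c:4]1[s:7][n:9][c:1](-c2ccc(Cl)cc2)[cH:5]1`. The step drawn here, read from left to right, is a 1,3-dipolar cycloaddition of a nitrile sulfide to an alkyne. What do you find in the left-hand molecule, `Clc1ccc([C:1]#[N+:9][S-:7])cc1`? You find a chain of three atoms: C1, N9 and S7. C1 carries a para-chlorophenyl group, a benzene ring with chlorine on the ring carbon opposite the point of attachment. N9 carries the formal positive charge and has no substituent of its own, only its two neighbours in the chain. S7 carries the formal negative charge and stands at the open end of the chain. A triple bond joins C1 and N9 as drawn.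

Now turn to the partner, `CC[C:4]#[CH:5]`. What sits on its two reacting carbons? C4 carries an ethyl group, C5 carries one hydrogen, and a triple bond joins them. You are looking at an alkyne with one substituted end and one terminal end.

Which bonds change? Two bonds form. C1-C5 is a new bond from the aryl-bearing carbon to the hydrogen-bearing alkyne carbon, and S7-C4 is a new bond from sulfur to the ethyl-bearing carbon. No bond breaks as drawn. C1-N9 and C5-C4, both drawn triple on the left, are ring bonds on the right.

And what is new in `CC[c:4]1[s:7][n:9][c:1](-c2ccc(Cl)cc2)[cH:5]1`? It has a five-membered ring holding sulfur and nitrogen as neighbours. C4 now bears sulfur and the ethyl group, C1 bears the aryl group and C5, and C5 bears its hydrogen. The formal charges on N9 and S7 are gone.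

Electronic energies in the gas phase, barriers from the separated molecules; both levels on geometries from B3LYP-D3(BJ)/def2-SVP. This step's barrier is 14.2 kcal/mol at B3LYP/def2-SVP and 7.2 kcal/mol at B3LYP-D3(BJ)/def2-SVP: it moves by -7.0 kcal/mol. That move has a median of -8.1 kcal/mol in its class (298 steps computed alike) and runs from -10.0 kcal/mol to -6.1 kcal/mol in eight of ten: this step lies inside that span. For a next step of this class computed alike: add the class's median to the barrier at B3LYP/def2-SVP and allow for 2.0 kcal/mol: so near the sum came to the barrier at B3LYP-D3(BJ)/def2-SVP in eight of ten or more of these steps. Held against this step: the sum, 6.1 kcal/mol, lies 1.1 kcal/mol from the barrier at B3LYP-D3(BJ)/def2-SVP, 7.2 kcal/mol: inside the allowance.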